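The forecaster could see the two reactants, the product and the list of bonds that change. It could see no number from the calculation. The drawing it worked from sets the substrate and the methyl radical on the left: `c1c(ccc(c1)NN[c:3]1ccc[c:7]([cH:9]1)S(O)(=O)=O)Nc1ccccc1.[CH3:2]>>c1c(Nc2ccc(NN[C:3]3C=CC=[C:7]([C@@H:9]3[CH3:2])S(=O)(=O)O)cc2)cccc1`.

What happens here is an addition of a small carbon radical to a ring carbon of a six-membered aromatic ring.

Reading the labels, C9 is the ring carbon that carries a hydrogen. It sits between C3, which bears a nitrogen, and C7, which bears the sulfonic acid group. In the product the methyl carbon C2 is bonded to C9, and C9 keeps its hydrogen. So the bond C9-C2 forms, while C3-C9 and C7-C9 each drop to a single bond.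

The forecaster reasoned that the new bond to C9 would largely pay for the part of the aromatic stabilisation lost at the saddle point. It expected a step that gives out energy and an early transition state. Addition at C9 should put unpaired spin on C3, on C7 and on the ring carbon para to C9. The forecaster thought that the nitrogen and the sulfonyl group would both steady that spin. The forecaster expected this to trim the electronic barrier a little compared with plain benzene. The two groups beside C9 should hinder the incoming methyl only mildly. Bringing two separate species together should then cost translational and rotational entropy on top of the electronic barrier. Zero-point changes should add a further cost. The forecaster inferred its free energy barrier from these costs. The forecaster concluded that an early transition state would leave the C9-C2 bond long.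

For the energies, barriers count from the isolated molecules, in gas-phase free energy (low modes treated after Grimme, 298 K, 1 atm). The origin of both geometries and energies is a neural network potential named OrbMol v2.

The energy balance of the step is a -9.5 kcal/mol reaction energy, between the separate, relaxed molecules of the two sides. The height of the step stands at a 15.3 kcal/mol barrier. The blind forecast of 16.0 kcal/mol for the barrier lay 0.7 kcal/mol too high. The barrier belongs to a single starting conformer.

Lengths come next, with the two ring bonds at C9. The substrate ring has a C3-C9 distance of 1.39 Å at the reactant end of the path and a C7-C9 distance of 1.39 Å at the path's reactant end. Next stand a C3-C9 distance of 1.41 Å at the transition state and a C7-C9 distance of 1.41 Å in the transition structure. Then come a C3-C9 distance of 1.50 Å at the product end of the path and a C7-C9 distance of 1.50 Å in the path's last minimum. The new bond shows C9-C2 of length 1.55 Å at the product end of the path, set against a C9-C2 distance of 2.24 Å in the transition state. The forecast of 2.28 Å for C9-C2 proved 0.04 Å too long. The potential approximates ωB97M-V with def2-TZVPD. To agree with DFT on similar steps, the energy of the separated reactants was raised by four tenths of a kcal/mol.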